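Let us begin with the ring of five atoms at the transition state, the ring in which the bonds change, and with the reaction it belongs to: `[CH2:1]=[S+:9][O-:2].C[C:6]#[C:7]c1ccccn1>>C[C:6]1=[C:7](c2ccccn2)[O:2][S:9][CH2:1]1`. Which atoms make up that ring? Walk round it and you meet C1, S9, O2, C7 and C6. Three of them come from `[CH2:1]=[S+:9][O-:2]`, a chain of three atoms with a methylene end at C1, sulfur in the middle at S9 and oxygen at the other end at O2. As drawn, C1 is double-bonded to S9, S9 carries a positive formal charge and O2 carries a negative one. The other two atoms come from `C[C:6]#[C:7]c1ccccn1`, where C6 and C7 are the two carbons of the triple bond. C6 carries a methyl group, and C7 carries a six-membered ring holding one nitrogen, joined through the ring carbon next to that nitrogen.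

What has to happen to reach `C[C:6]1=[C:7](c2ccccn2)[O:2][S:9][CH2:1]1`? You join the two ends of the three-atom chain to the two carbons of the triple bond. C1-C6 forms, and O2-C7 forms. So the methylene carbon ends up on the carbon with the methyl group, and the oxygen ends up on the carbon with the nitrogen-bearing ring. Now look at the bonds already there. C1-S9 drops to a single bond, and C6-C7 drops to a double bond. S9-O2 is drawn single on both sides of the arrow. Does any atom lose a neighbour? No: C1 keeps S9, S9 keeps O2, and C6 keeps C7. In the product as drawn, S9 and O2 carry no formal charge, and the nitrogen-bearing ring stands on C7 as a substituent, with none of its own bonds changed.

How high is this saddle point, then? No structure was relaxed in a solvent: each number there rests on single points at the gas-phase geometries and is set against the gas phase; energies are electronic, at B3LYP-D3(BJ)/def2-SVP, the barrier counted from the complex of the two partners; 0.5 kcal/mol or less counts as about the same. The calculation finds a barrier of 19.9 kcal/mol in the gas phase for this step. In the conductor-like model acetonitrile raises the barrier by 0.3 kcal/mol and toluene raises it by 0.2 kcal/mol: both count as about the same as in the gas phase. In SMD acetonitrile lowers the barrier by 0.5 kcal/mol and toluene lowers it by 0.4 kcal/mol: both count as about the same as in the gas phase. Between the conductor-like model and SMD the barrier differs most for acetonitrile: by 0.8 kcal/mol, SMD's being the lower. Charges are IAO charges. The labelled atoms are the methylene carbon C1, the sulfur S9 and the oxygen O2 of one partner and the triple-bond carbons C6 and C7 of the other; at them C1-C6 and O2-C7 form, C1-S9 drops to a single bond and C6-C7 drops to a double bond. The labelled atoms bear 0.40 e less charge, whatever its sign, at the transition state than at the reactant end of the path. Take 100 steps computed alike whose labelled atoms bear over 0.10 e less charge, signs aside, at the transition state: acetonitrile in the conductor-like model lowers the barrier in 30 of them, leaves it about the same in 35 and raises it in 35; this step is among the 35 with about the same barrier; in SMD acetonitrile leaves this step's barrier about the same. B3LYP-D3(BJ)/def2-SVP puts this step's gas-phase barrier too low: on the same geometries ωB97M-V/def2-TZVP gives 27.0 kcal/mol.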